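The cyclopentyl member: `C1CCC([C@@H:9]([CH:4]=[CH2:6])[S:3][C:7]#[N:5])C1>>C1CCC(/[CH:9]=[CH:4]/[CH2:6][N:5]=[C:7]=[S:3])C1`. The cyanomethyl member: `N#CC[C@H:9]([CH:4]=[CH2:6])[S:3][C:7]#[N:5]>>N#CC/[CH:9]=[CH:4]/[CH2:6][N:5]=[C:7]=[S:3]`. As drawn, from left to right, either reaction is a [3,3]-sigmatropic rearrangement of an allylic cyanate or thiocyanate to an isocyanate or isothiocyanate.

Both reactants are allylic thiocyanates with the same reacting frame. C9 is a stereocentre that carries one hydrogen, a vinyl group made of C4 and C6, and a thiocyanate group in which S3 is bonded to C7 and C7 is triple-bonded to N5. C9, C4, C6, N5, C7 and S3 are the reacting atoms, and in both reactions these six form a ring at the transition state. The terminal carbon C6 takes up the nitrogen: N5-C6 forms. At the other end of the chain, S3-C9 breaks. In the same step C4-C6 drops to a single bond, C9-C4 rises to a double bond, C7-S3 rises to a double bond, and N5-C7 drops to a double bond. The one group that is changed is the fourth substituent on C9, which sits directly on a reacting atom, an atom of the breaking bond. The cyclopentyl member has a saturated five-membered carbon ring there, attached through one ring carbon. The cyanomethyl member has a methylene group there that bears a cyano group, and this cyano group takes no part in the bond changes as drawn. Each product is an allylic isothiocyanate: C6 is a methylene carbon bonded to N5, N5 is double-bonded to C7, C7 is double-bonded to S3, and the changed group stays on C9, now a carbon of a trans double bond.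

Every barrier below is computed at B3LYP-D3(BJ)/def2-SVP in the gas phase; which barrier is the lower is said only for gaps over 1.0 kcal/mol; a barrier means, for both members, the height above the reactant at its lowest located minimum; no structure is optimised anew for the other kind of energy: geometries and harmonic frequencies are those of B3LYP-D3(BJ)/def2-SVP; the free energies are for 298.15 K, each molecule taken as an ideal gas at 1 atm. The cyclopentyl member's barrier stands at 16.3 kcal/mol and the cyanomethyl member's at 17.4 kcal/mol in electronic energy; the gap is 1.1 kcal/mol, and the lower barrier is the cyclopentyl member's. For the cyclopentyl member the barrier in free energy is 17.1 kcal/mol, for the cyanomethyl member it is 18.0 kcal/mol, a gap of 0.9 kcal/mol: too close to call. From electronic energy to free energy the cyclopentyl member's barrier moves by +0.8 kcal/mol and the cyanomethyl member's by +0.6 kcal/mol; with its sign, as the cyanomethyl member's barrier less the cyclopentyl member's, the gap reads +1.1 kcal/mol and then +0.9 kcal/mol: a move of 0.2 kcal/mol. With 206 pairs of 148 reactions of this class counted, the sizes of the moves have these medians: 0.6 kcal/mol for a barrier, 0.4 kcal/mol for a gap; for eight of ten gaps the move is 1.1 kcal/mol or less; counted over the 141 pairs whose gap is called in electronic energy: the same order in free energy in 125, the other order in none, too close to call in 16; this pair is among those counted. If a further pair of this class is in question, the gap in electronic energy stands for the gap in free energy, give or take 1.1 kcal/mol in eight cases of ten; the barriers themselves move somewhat further: 0.6 kcal/mol in the median against 0.4 kcal/mol, less than twice as far; what is counted is how the change of the kind of energy carries through a pair, not the error of the harmonic treatment. The gap of this pair moves by 0.2 kcal/mol, which lies within the 1.1 kcal/mol of eight in ten; the cyclopentyl member has the lower barrier in electronic energy; in free energy the two are too close to call.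

How often such an estimate holds was counted on some computed cases of the class; for further cases it may hold less often.

Outside that comparison, on the same geometries, the more reliable ωB97M-V/def2-TZVP gives electronic barriers of 24.8 kcal/mol for the cyclopentyl member and 26.1 kcal/mol for the cyanomethyl member.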